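`C[c:4]1[n:11][n:3][cH:10][n:5][n:8]1.[CH2:2]=[CH2:6]>>C[C@@:4]12[N:11]=[N:3][C@@H:10]([N:5]=[N:8]1)[CH2:6][CH2:2]2`

`C[c:4]1[n:11][n:3][cH:10][n:5][n:8]1.C1CC1[CH:2]=[CH2:6]>>C[C@@:4]12[N:11]=[N:3][C@@H:10]([N:5]=[N:8]1)[CH2:6][C@H:2]2C1CC1`

Read from left to right, both reactions drawn here are of one class: each is a Diels-Alder reaction of an azine with an alkene or allene.

The hydrogen member and the cyclopropyl member start from the same ring partner, `C[c:4]1[n:11][n:3][cH:10][n:5][n:8]1`, a tetrazine: a six-membered ring of four nitrogens and two carbons. C4 carries a methyl group and C10 carries a hydrogen. N11 and N3 link these two carbons on one side of the ring, N5 and N8 on the other. In both members two bonds form, C4-C2 and C10-C6, and no bond breaks outright. C2-C6 drops to a single bond. N11-N3 rises to a double bond, and so does N8-N5. C4-N11, C4-N8, N3-C10 and N5-C10 each drop to a single bond.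

The one change lies on the alkene. In the hydrogen member it is ethylene, `[CH2:2]=[CH2:6]`, with a hydrogen on C2. In the cyclopropyl member it is vinylcyclopropane, `[CH2:6]=[CH:2]C1CC1`, with a cyclopropyl group in that hydrogen's place. The group therefore sits directly on a reacting atom, the carbon that bonds to C4. C6 is a methylene end in both members.

The hydrogen member gives `C[C@:4]12[CH2:2][CH2:6][C@H:10]([N:5]=[N:8]1)[N:3]=[N:11]2` and the cyclopropyl member gives `C[C@:4]12[N:11]=[N:3][C@H:10]([CH2:6][C@H:2]1C1CC1)[N:5]=[N:8]2`. In each product C4 and C10 are bridgeheads joined by three two-atom bridges: N11-N3, N8-N5 and C2-C6.

Gaps of 1.0 kcal/mol or less are left uncalled; either member's barrier starts from the separated molecules; all barriers here come from one level, B3LYP-D3(BJ)/def2-SVP, in the gas phase; the geometries come from B3LYP-D3(BJ)/def2-SVP for both kinds of energy, the harmonic frequencies from the same level; a free energy here means 298.15 K and an ideal gas at 1 atm for every molecule; two freely moving molecules have become one body at the saddle point, which trades translation and rotation for vibration, and the free energy counts this trade where the electronic energy does not.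

In electronic energy the barrier is 8.6 kcal/mol for the hydrogen member and 10.0 kcal/mol for the cyclopropyl member; between the two lies a gap of 1.4 kcal/mol, the hydrogen member being the lower.

In free energy one finds a barrier of 24.1 kcal/mol for the hydrogen member and of 26.5 kcal/mol for the cyclopropyl member: the two lie 2.4 kcal/mol apart, and the hydrogen member has the lower barrier.

The hydrogen member's barrier moves by +15.5 kcal/mol from electronic energy to free energy, the cyclopropyl member's by +16.5 kcal/mol; the gap between the two, counted as the cyclopropyl member's barrier less the hydrogen member's, changes from +1.4 kcal/mol to +2.4 kcal/mol, by 1.0 kcal/mol.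

With 319 pairs of 277 reactions of this class counted, a gap moves by 0.6 kcal/mol in the median where a barrier moves by 15.9 kcal/mol (sizes alone), and by 1.1 kcal/mol or less in eight pairs of ten; the order that is called in electronic energy, in 193 pairs, stands in free energy in 157, is turned round in none and is too close to call in 36; this pair is one of those counted.

As for a further pair of this class, what the gap is in electronic energy serves as the estimate in free energy, and eight of ten stay within 1.1 kcal/mol of that; a barrier by itself moves by 15.9 kcal/mol in the median, at least twice as far as a gap (0.6 kcal/mol); these numbers are on the change of the kind of energy alone, not on how true the harmonic treatment is.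

Worked on this pair: a move of 1.0 kcal/mol, within the allowance of 1.1 kcal/mol; the pair's order holds: the hydrogen member has the lower barrier in electronic energy and in free energy.

How often such an estimate holds was counted on some computed cases of the class; for further cases it may hold less often.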